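The ring of atoms in which the bonds change has six members, and this is the reaction that builds it: `CO/[CH:3]=[CH:8]/[CH:6]=[CH:2]/C.CCOC(=O)[C:9]#[CH:5]>>CCOC(=O)[C:9]1=[CH:5][C@H:2](C)[CH:6]=[CH:8][C@@H:3]1OC`. Read round the ring, it holds C2, C6, C8 and C3 of the diene, then C9 and C5 of the alkyne. C3 carries the methoxy group, C2 the methyl group, C9 the ester group, and C5 its hydrogen. Two bonds form, C2-C5 and C3-C9. C2-C6 and C8-C3 each drop to a single bond, C6-C8 rises to a double bond, and C5-C9 goes from triple to double as drawn. Before I plan anything around this step, how high is its barrier? And when somebody quotes me that barrier, which kind of energy and which starting point stand behind the number?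

The step drawn here, read from left to right, is a Diels-Alder reaction with an alkyne as the dienophile. Turning an acyl group about its bond to the alkyne carbon can give more than one saddle point, and only one of them is given here, so its barrier is not shown to be the lowest; in a check of twelve reactions of ester and ketone alkynes (b3lyp-d3bj with def2-svp, three starts each, one group turned) two or three were found, the next about as high as the lowest on ten.

One saddle point can carry several correct numbers, so I take them in turn. Here the level is ωB97M-V/def2-TZVP//B3LYP-D3(BJ)/def2-SVP in the gas phase, energies are told in electronic energy and a barrier is measured from the separated molecules, save where something else is named. The starting number is a 15.5 kcal/mol barrier above the separated molecules, in electronic energy at ωB97M-V/def2-TZVP//B3LYP-D3(BJ)/def2-SVP in the gas phase.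

What happens to that figure on the walk from the bare electronic energy toward free energy? The first stop is a 16.8 kcal/mol barrier above the separated molecules, in electronic energy with zero-point energy at ωB97M-V/def2-TZVP//B3LYP-D3(BJ)/def2-SVP in the gas phase. The second stop is a 16.2 kcal/mol barrier above the separated molecules, in enthalpy at ωB97M-V/def2-TZVP//B3LYP-D3(BJ)/def2-SVP in the gas phase. Then comes a 30.3 kcal/mol barrier above the separated molecules, in free energy (harmonic, 1 atm) at ωB97M-V/def2-TZVP//B3LYP-D3(BJ)/def2-SVP in the gas phase. The treatment of low modes after Grimme places the entropy of each vibration between that of a harmonic oscillator and that of a free rotor, closer to the rotor the softer the vibration, while zero-point energy and enthalpy stay harmonic. With that treatment the saddle point stands at a 31.0 kcal/mol barrier above the separated molecules, in free energy (low modes after Grimme, 1 atm) at ωB97M-V/def2-TZVP//B3LYP-D3(BJ)/def2-SVP in the gas phase. The standard state comes in last, with a 28.4 kcal/mol barrier above the separated molecules, in free energy (harmonic, 1 M) at ωB97M-V/def2-TZVP//B3LYP-D3(BJ)/def2-SVP in the gas phase. Its partner on the low-mode side is a 29.1 kcal/mol barrier above the separated molecules, in free energy (low modes after Grimme, 1 M) at ωB97M-V/def2-TZVP//B3LYP-D3(BJ)/def2-SVP in the gas phase.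

So far every count has started from the separated molecules. The two partners also form a complex, and that complex is a starting point of its own. From there the saddle point stands at a 19.3 kcal/mol barrier above the complex of the two partners, in electronic energy at ωB97M-V/def2-TZVP//B3LYP-D3(BJ)/def2-SVP in the gas phase. The same zero on the low-mode side brings a 21.4 kcal/mol barrier above the complex of the two partners, in free energy (low modes after Grimme, 1 atm) at ωB97M-V/def2-TZVP//B3LYP-D3(BJ)/def2-SVP in the gas phase.

How far apart do the two zeros lie? Counted from the complex of the two partners the barrier in electronic energy at B3LYP-D3(BJ)/def2-SVP in the gas phase is 5.7 kcal/mol higher than counted from the separated molecules. One caution: in a basis of this size each partner borrows the other's basis functions once the two are close, which lowers the complex and the transition state by a few kcal/mol against the separated molecules (basis-set superposition).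

That leaves the other end of the path, the ring product `CCOC(=O)C1=C[C@H](C)C=C[C@@H]1OC`. The path shows a reaction energy of -58.5 kcal/mol between the minima at the two ends of the path, in electronic energy at B3LYP-D3(BJ)/def2-SVP in the gas phase. The final count shows a reaction energy of -60.0 kcal/mol between the minima at the two ends of the path, in electronic energy at ωB97M-V/def2-TZVP//B3LYP-D3(BJ)/def2-SVP in the gas phase.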